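The structures as drawn set out the comparison. Two ketones, `O=C(C1CC1)C1OCCO1` and `O=C(C1CC1)C1CC1`, each meet `[BH3-][NH3+]`, and the first case is drawn as `[BH3-:1][NH3+:9].C1COC([C:3](C2CC2)=[O:8])O1>>[BH2:1][NH2:9].C1COC([C@@H:3](C2CC2)[OH:8])O1`. The carbonyl carbon C3 carries a cyclopropyl group in both ketones. Its second group is the one that varies: a 1,3-dioxolan-2-yl group, whose ring carbon attached to C3 bears two ring oxygens, or a second cyclopropyl group. The two cases are named here after that group, as the 1,3-dioxolan-2-yl member and the cyclopropyl member. The varied group stands directly on C3, a reacting atom that takes up H1. In the drawn reaction, B1-H1 breaks and H1-C3 forms, H9-N9 breaks and H9-O8 forms, and C3-O8 drops to a single bond. Two bonds form and two break in the same step.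

The forecaster reasoned that hydride delivery to C3 would be the more demanding part of the transfer. It argued that the barrier should depend chiefly on how electrophilic C3 would be. The forecaster pictured a cyclopropyl group as a donor toward the neighbouring carbonyl, and it thought that a second such group should leave C3 resistant to hydride attack. The 1,3-dioxolan-2-yl group would remove one donor, and its two oxygens should draw electron density away from C3 inductively. The forecaster expected the 1,3-dioxolan-2-yl member to have the lower barrier, and it guessed a definite margin between the two.

The level is ωB97M-V/def2-TZVP//B3LYP-D3(BJ)/def2-SVP in the gas phase and the energies are given in electronic energy, unless something else is named; a barrier is counted from the separated molecules. For the ordering of the two members, the blind forecast that the 1,3-dioxolan-2-yl member would have the lower barrier holds: the barrier in electronic energy above the separated molecules at ωB97M-V/def2-TZVP//B3LYP-D3(BJ)/def2-SVP in the gas phase for the 1,3-dioxolan-2-yl member, 3.2 kcal/mol, is lower than that for the cyclopropyl member, 9.4 kcal/mol. The blind forecast of 2.5 kcal/mol for the gap by which the 1,3-dioxolan-2-yl member would lie below the other, both barriers taken in electronic energy above the separated molecules at ωB97M-V/def2-TZVP//B3LYP-D3(BJ)/def2-SVP in the gas phase, came out 3.7 kcal/mol too small. In the calculation, the barrier in electronic energy above the separated molecules at ωB97M-V/def2-TZVP//B3LYP-D3(BJ)/def2-SVP in the gas phase of the cyclopropyl member lies 6.2 kcal/mol above that of the 1,3-dioxolan-2-yl member.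

The transition state of each member comes next. Bond orders are Wiberg bond orders in the IAO basis, at B3LYP-D3(BJ)/def2-SVP. The varied group stands on C3. The bonds to ask about next are therefore those of the hydrogen that arrives there, H1-C3 and B1-H1, and the optimised structures give all four distances at once. The 1,3-dioxolan-2-yl member shows lengths of 1.36 Å for H9-O8 and 1.38 Å for H1-C3 and 1.15 Å for H9-N9 and 1.37 Å for B1-H1 at the transition state of the 1,3-dioxolan-2-yl member. The cyclopropyl member shows lengths of 1.31 Å for H9-O8 and 1.39 Å for H1-C3 and 1.18 Å for H9-N9 and 1.36 Å for B1-H1 at the transition state of the cyclopropyl member. At the transition state of the 1,3-dioxolan-2-yl member, B1-H1 and H1-C3 are about equally far along, and B1-H1 and H1-C3 are about equally far along at the transition state of the cyclopropyl member.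

The other hydrogen in transit is H9. H9-O8 at the transition state of the cyclopropyl member, 1.31 Å, is shorter than that bond at the transition state of the 1,3-dioxolan-2-yl member, 1.36 Å. At the transition state of the 1,3-dioxolan-2-yl member, H9-O8 and H9-N9 are about equally far along, and at the transition state of the cyclopropyl member, H9-O8 and H9-N9 are about equally far along. Along the path as a whole, the transition state is central in both members. The two members are about the same in the H1-C3 distance, the H9-N9 distance, the B1-H1 distance, the share of its change in bond order that H9-O8 has made, the share of its change in bond order that H1-C3 has made, the share of its change in bond order that H9-N9 has made and the share of its change in bond order that B1-H1 has made, all at the transition state.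

The step ends in the secondary alcohols `O[C@H](C1CC1)C1OCCO1` and `OC(C1CC1)C1CC1`, each beside `BN`. For the overall step, the reaction energy in electronic energy between the separate, relaxed molecules of the two sides at ωB97M-V/def2-TZVP//B3LYP-D3(BJ)/def2-SVP in the gas phase for the 1,3-dioxolan-2-yl member, -22.8 kcal/mol, is lower than that for the cyclopropyl member, -13.5 kcal/mol. For comparison, the barrier in electronic energy above the separated molecules at B3LYP-D3(BJ)/def2-SVP in the gas phase for the 1,3-dioxolan-2-yl member, -3.6 kcal/mol, is lower than that for the cyclopropyl member, 3.4 kcal/mol.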